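Start with what you can read off the drawing: `COC(=O)C[C:8]1=[C:7](C)[CH2:3]O[CH2:5]1>>COC(=O)C[c:8]1[c:7](C)[cH:3]o[cH:5]1.[H][H]`. Take the reacting atoms C3 and C5 in turn. Each is a ring carbon bonded to the ring oxygen, and each carries a hydrogen that leaves, H3 on C3 and H5 on C5. Beside C3 stands C7, which bears a methyl group. Beside C5 stands C8, which bears a methylene joined to the ester group. C7 and C8 share the double bond of the ring in the reactant. Which bonds must change as drawn? H3-H5 forms, and H3-C3 and C5-H5 break. As drawn, from left to right, this step is a loss of dihydrogen from a five-membered ring (a 1,4-elimination across the ring).

What would you expect from the structures alone? The forecaster reasoned that no charge-separated intermediate was reasonable. It pictured a single roughly symmetric transition state with both hydrogens partly detached. The forecaster argued that the methyl group and the insulated ester group would influence the two breaking bonds to nearly the same degree. The two carbon-hydrogen bonds should therefore lengthen in step. The forecaster reasoned that stretching two strong carbon-hydrogen bonds at once would be demanding. It expected a roughly thermoneutral to mildly endothermic step, which would place the transition state near the middle of the path.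

Now to the calculation, and first to its conventions: energies are given in electronic energy at B3LYP-D3(BJ)/def2-SVP in the gas phase, unless something else is named, and a barrier is counted from the minimum at the reactant end of the path. Charges are IAO charges and bond orders are Wiberg bond orders in the IAO basis.

How many stages does the path run through? The blind forecast that the path would run in one stage holds: the path has a single stage. Where does the transition state lie? The transition state lies at 37% of the stretch of the path in which the bonds change. Keep your eye on H3-H5, H3-C3 and C5-H5 at that saddle point. 37% into the stretch of the path in which the bonds change, the electronic energy at B3LYP-D3(BJ)/def2-SVP in the gas phase stands at 52.1 kcal/mol above the minimum at the reactant end of the path; H3-H5 is 1.06 Å long (bond order 0.42), H3-C3 is 1.51 Å long (0.46), C5-H5 is 1.51 Å long (0.46). How far have the bonds come by then? The blind forecast that the transition state would be central holds: the three forming and breaking bonds have made 48% of their change in bond order at the transition state, on average: by that measure (under 40% early, over 60% late) it is central; where it lies on the way, in per cent of the stretch, is another measure.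

Do C5-H5 and H3-C3 move one after the other? The blind forecast that the two bonds would change together along the path holds: along the path C5-H5 and H3-C3 change together. For the saddle point itself, at the transition state, C5-H5 and H3-C3 are about equally far along.

How high is the climb? It comes out as a barrier of 55.0 kcal/mol in electronic energy above the minimum at the reactant end of the path at ωB97M-V/def2-TZVP//B3LYP-D3(BJ)/def2-SVP in the gas phase. Beside it stands a barrier of 52.1 kcal/mol in electronic energy above the minimum at the reactant end of the path at B3LYP-D3(BJ)/def2-SVP in the gas phase. The blind forecast of 48.0 kcal/mol for the barrier in electronic energy above the minimum at the reactant end of the path at B3LYP-D3(BJ)/def2-SVP in the gas phase was 4.1 kcal/mol too low.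

Now go on along the path and look again at H3-H5, H3-C3 and C5-H5. 90% into the stretch of the path in which the bonds change, the electronic energy at B3LYP-D3(BJ)/def2-SVP in the gas phase stands at 27.5 kcal/mol above the minimum at the reactant end of the path; H3-H5 is 0.77 Å long (bond order 0.91), H3-C3 is 2.05 Å long (0.06), C5-H5 is 2.06 Å long (0.06). At 90% of that stretch the path is not yet at its end: the energy there lies 14.6 kcal/mol above the minimum at the product end of the path. The calculation gives a reaction energy in electronic energy between the minima at the two ends of the path at B3LYP-D3(BJ)/def2-SVP in the gas phase that comes to 12.9 kcal/mol.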